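Two bonds matter in `c1(ccc(cc1)OCc1cccc(-c2ccccc2)c1)C#C[C:6](=O)[O-:1].C[CH2:3][Br:2]>>c1cc(-c2ccccc2)cc(COc2ccc(cc2)C#C[C:6](=O)[O:1][CH2:3]C)c1.[Br-:2]`: O1-C3 forms and C3-Br2 breaks. In kind, the step is a displacement of halide from an alkyl halide by a carboxylate. O1 carries the formal negative charge of the substrate. C6 bears O1 and a second oxygen, and an alkyne links C6 to a benzene ring. C3 is the methylene carbon of the bromoethane, bonded to Br2 and to a methyl group. In the products the ethyl group is bonded to O1, and Br2 stands alone as bromide. That is all the drawing tells me. Now the open questions. How high does the barrier lie? Is it one number? Which kind of energy do I quote, and from where do I count? I take these in turn.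

I need one convention now: barriers count from the separated molecules, in gas-phase electronic energy, unless said otherwise. OrbMol v2 (a neural network potential) yielded both energies and geometries. The calculation gives this step a barrier of 4.0 kcal/mol, in electronic energy, above the separated molecules. The path started from one initial conformer.

That is bare electronic energy. I move on to free energy. The low modes need a word: each vibration's entropy is placed between that of a harmonic oscillator and that of a free rotor, the softer vibrations lying nearer the rotor, while zero-point energy and enthalpy stay harmonic. The barrier measured from the separate molecules climbs by 13.1 kcal/mol when free energy (low modes treated after Grimme, 1 atm and 298 K) replaces electronic energy. I now write down a barrier of 17.1 kcal/mol, in free energy, above the separate molecules.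

Next question: from where is the barrier counted? Counting from the complex of both partners instead of the separated molecules adds 8.3 kcal/mol to the electronic barrier. I note a barrier of 12.3 kcal/mol, in electronic energy, above the complex of both partners. In free energy, this count gives a barrier of 13.3 kcal/mol, in free energy, above the partners' complex. The potential was fitted to ωB97M-V with def2-TZVPD.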